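The reactant `[H]/N=[C:3](/N)[CH2:9][CH:2](O)[NH2:5]` is a three-carbon chain. C3 is an amidine carbon that bears an imine nitrogen and an amino group. C9 is the methylene carbon between C3 and C2. C2 bears a hydroxyl group, the amino nitrogen N5 and one hydrogen. The products are `O[CH:2]=[CH2:9]` and `N=[C:3](N)[NH2:5]`. Setting the two sides next to each other gives the list of changes. C3-N5 forms. C9-C3 breaks. C2-N5 breaks. C2-C9 rises to a double bond. The four reacting atoms C2, N5, C3 and C9 make up a four-membered ring at the transition state, so the amino group changes its carbon partner across the methylene bridge while the chain is divided into an enol and a carbon with three nitrogen atoms.

What would one expect from the structures alone? The forecaster reasoned that the two nitrogen substituents on C3 give electron density to that carbon (a mistake, since of the two only the amino group donates, while the imine nitrogen draws density away), so that attack by N5 should be costly. It reasoned further that a ring of four atoms at the saddle point should add to the cost. The forecaster thought that the pairing of hydroxyl and amino group on C2 stabilises the reactant, and that this help would be given up when the nitrogen departs. From these three points the forecaster concluded that the barrier should be high. On the two breaking bonds, the forecaster pictured the transfer of N5 as the leading event, with the bond from C2 to N5 expected to be strongly stretched. The forecaster argued that the carbon-carbon bond would break more reluctantly, on the mistaken premise that its electron pair would have to be taken up by the developing centre at C3 (when N5 attacks C3, that pair instead stays with C9 and becomes the π bond to C2). It reasoned that the carbon-nitrogen bond should therefore be stretched by the greater fraction and should have moved further in bond order.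

The geometry of the saddle point comes next, and the calculation gives 1.62 Å for C3-N5 and 1.73 Å for C9-C3 and 2.04 Å for C2-N5 at the transition state. On the carbon-nitrogen bond that breaks: the forecast of 2.00 Å for C2-N5 is 0.04 Å shorter than the calculated value and counts as a hit. On the carbon-carbon bond that breaks: the forecast of 1.90 Å for C9-C3 is 0.17 Å longer than the calculated value.

Lengths of bonds between different elements are awkward to set against each other, and bond orders serve for that purpose; the bond orders are of Wiberg's kind, in the IAO basis and the charges are IAO charges, at B3LYP-D3(BJ)/def2-SVP on the data set's geometries. For the new bond the calculation finds that C3-N5 stands at 67% of its change in bond order at the transition state. For the two breaking bonds it finds that C9-C3 stands at 31% of its change in bond order, and C2-N5 stands at 60% of its change in bond order. On these two bonds: the blind forecast that C2-N5 would be further along than C9-C3 at the transition state holds: at the transition state, C9-C3 is less advanced than C2-N5. The bond between C2 and C9 is described in the calculation by a C2-C9 bond order of 1.16 at the transition state. How evenly do the changes share the work? The calculation gives a synchronicity of 0.79 at the transition state, and the three forming and breaking bonds have made 53% of their change in bond order on average at the transition state. On the position of the saddle point between the two sides: this is a central transition state.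

Where does the charge sit in the ring of four atoms? The calculation shows C3 with a charge of 0.35 e at the transition state and N5 with a charge of -0.51 e. On the other pair it shows C9 with a charge of -0.36 e and C2 with a charge of 0.19 e.

The energies remain, and a convention is needed for them: energies are given in electronic energy at B3LYP-D3/TZVP in the gas phase, unless something else is named, and a barrier is counted from the reactant as the data set optimised it on its own. The RGD1 data set gives the energies, at B3LYP-D3/TZVP; ours, on the set's geometries, are the bond orders and charges, at B3LYP-D3(BJ)/def2-SVP; the set assigned the saddle point to this reaction with a trained classifier, and it reports no path followed from it at a DFT level. For the forward step the calculation gives a barrier of 84.4 kcal/mol in electronic energy at B3LYP-D3/TZVP in the gas phase (above the reactant as the data set optimised it on its own). On the height of this barrier: the blind forecast of 48.0 kcal/mol for the barrier in electronic energy at B3LYP-D3/TZVP in the gas phase (above the reactant as the data set optimised it on its own) lies 36.4 kcal/mol under the calculated value. The comparison of the two sides is given in the calculation by a reaction energy in electronic energy at B3LYP-D3/TZVP in the gas phase (between the molecules of the two sides, each as the data set optimised it on its own) that comes to 20.4 kcal/mol. For the back reaction, in which the enol and the three-nitrogen product combine, the calculation gives a reverse barrier in electronic energy at B3LYP-D3/TZVP in the gas phase (above the separate products, each as the data set optimised it on its own) that comes to 64.0 kcal/mol.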